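The groups at the reacting atoms can be read directly from the reaction as drawn, `CCC[CH2:9][CH2:8][Se@:5](C)=[O:6]>>CCC[CH:9]=[CH2:8].C[Se:5][OH:6]`. The step drawn here, read from left to right, is a selenoxide syn elimination.

The reactant `CCC[CH2:9][CH2:8][Se@:5](C)=[O:6]` is a single open-chain molecule, and everything that takes part in the step lies at the selenium end of its chain of five carbons. Se5 carries three groups as drawn: a methyl group, O6 through a double bond, and the pentyl chain through C8. The selenium centre is drawn with a defined configuration, and the structure carries no formal charges. C8 is a methylene carbon standing between Se5 and C9. C9 is another methylene carbon, and it bears H9, one further hydrogen and the propyl group that ends the chain. Beyond Se5 on C8, these two carbons carry carbon and hydrogen alone: the drawing places no branch, no heteroatom and no unsaturated group on either of them. The methyl group on Se5 is the one substituent at the selenium besides the chain and O6.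

Five bonds change between the two sides. The H9-C9 bond breaks and the H9-O6 bond forms, which carries H9 from carbon to oxygen. The C8-Se5 bond breaks, which separates the selenium group from the chain. The C9-C8 bond rises to a double bond, and the Se5-O6 bond drops to a single bond. One molecule goes in and two come out. The first product is `[CH2:8]=[CH:9]CCC`, in which C8 is now a terminal methylene end and C9 holds the propyl group and a single hydrogen. The second product is `C[Se:5][OH:6]`, in which Se5 keeps its methyl group and O6 is a hydroxyl oxygen bearing the former H9. The selenium therefore leaves with both of the groups it did not share with the chain, and the five carbons leave as an alkene.

The drawn structures show the two ends of the path alone. The path itself was followed from the saddle point down to both of them. How far have H9-O6, H9-C9 and C8-Se5 come at that saddle point?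

At B3LYP-D3(BJ)/def2-SVP in the gas phase: electronic energies, counted from the minimum at the reactant end of the path; a bond's progress is the share made of its change in Wiberg bond order between the path's two ends. 18.6 kcal/mol is the barrier, -7.6 kcal/mol the reaction energy. The saddle point in numbers: H9-O6 1.31 Å (bond order 0.38), H9-C9 1.30 Å (bond order 0.50) and C8-Se5 2.49 Å (bond order 0.46).

The 73 steps of its class, computed alike, have a median of 46% for how far the three forming and breaking bonds have come at the saddle point, and eight of ten lie between 44% and 48%; here it is 46% on the mean: this step lies inside that span. Of these steps the half with a reaction energy of -6.7 kcal/mol or under has its saddle points at a median of 46%, the other half at 47%: within a point of each other: in this class the two halves do not part; this step is of the more downhill half. Its class beside two others computed alike, in the order of their median reaction energies; each gives that median and the median of how far the bonds have come at the saddle points: 52 steps of the kind a hydroboration of an alkyne by a free monomeric borane, boron and hydrogen adding to one side over four centres: -48.6 kcal/mol, 28%; 75 steps of the kind a transfer of two hydrogens from formic acid to an imine, drawn as one step: -19.4 kcal/mol, 50%; this step's own class, 73 steps: -6.7 kcal/mol, 46%. Within 2 points of the median of this step's class: there lie eight of ten or more of its steps, and so much a next step of the class has to allow for. This step's barrier is better taken from ωB97M-V/def2-TZVP, which on the same geometries gives 26.3 kcal/mol.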